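`C/[N:9]=[CH:6]/[C:3](C)=[CH:1]\[O:2][SiH:8](C)C`

N9-Si8 has to be made and O2-Si8 has to be broken in `C/[N:9]=[CH:6]/[C:3](C)=[CH:1]\[O:2][SiH:8](C)C>>C[N:9](/[CH:6]=[C:3](/C)[CH:1]=[O:2])[SiH:8](C)C`.

The step drawn here, read from left to right, is a 1,5-shift of a silyl group from oxygen to nitrogen.

What is the molecule on the left? It is an open chain with an imine at one end and a silyl enol ether at the other. The five atoms N9, C6, C3, C1 and O2 lie in a row, with double bonds at N9-C6 and C3-C1, and Si8 is attached to O2 at the end of the row.

What sits at the reacting atoms? Si8 bears one hydrogen and two methyl groups. N9 and C3 each bear a methyl group, and C6 and C1 each bear one hydrogen.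

What is the molecule on the right? It is again an open chain, with an amine nitrogen attached to a carbon-carbon double bond at one end and an aldehyde at the other. Si8 is now attached to N9, and O2 has no bond to silicon.

Where do the double bonds stand on that side? N9-C6 drops to a single bond and C6-C3 rises to a double bond. C3-C1 drops to a single bond and C1-O2 rises to a double bond.

The two reaction energies told here are taken between the reactant and the product, each at its lowest located minimum, as the product side's energy less the reactant side's; geometries, harmonic frequencies and energies are all computed at B3LYP-D3(BJ)/def2-SVP in the gas phase; in this class one molecule becomes another; free energies are for ideal gases at 298.15 K, each species at 1 atm.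

A correction of +2.0 kcal/mol leads from this step's reaction energy of 0.9 kcal/mol in electronic energy to 2.9 kcal/mol in free energy.

+1.4 kcal/mol is the entropy term by itself: with the count of molecules unchanged, translation carries over and rotation nearly so; zero-point energy and thermal enthalpy make up the other +0.6 kcal/mol of the correction.

For the 14,077 computed steps of whatever class in which one molecule becomes another, the largest with 26 non-hydrogen atoms, the median of the corrections is 0.0 kcal/mol and four in five fall between -1.7 kcal/mol and +2.8 kcal/mol; for a step whose class is not counted, that gives: the electronic reaction energy as it stands, margin 2.8 kcal/mol.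

The 66 steps counted for this class have their median correction at +1.4 kcal/mol, and four in five of the corrections lie between +0.3 kcal/mol and +2.5 kcal/mol; this step's own correction lies inside that range.

For a further step of the class: add 1.4 kcal/mol to its electronic reaction energy to obtain the one in free energy; margin 1.1 kcal/mol, that range's farthest reach from its median; a margin here is on the correction alone, not on the reaction energy's own accuracy.

Here the rule by the count of molecules leaves 0.9 kcal/mol as it stands, and the calculation gives 2.9 kcal/mol: a gap of 2.0 kcal/mol, inside that rule's margin of 2.8 kcal/mol.

Worked with the class's median, 0.9 kcal/mol plus 1.4 kcal/mol comes to 2.3 kcal/mol, 0.6 kcal/mol from the computed 2.9 kcal/mol, inside the class's margin of 1.1 kcal/mol; the nearer estimate is the class's.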